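Bonds to sort out in `O=[c:2]1[o:3][n:5][c:4]([CH2:7]c2ccc(-c3cccc(F)c3)cc2)[o:6]1>>O=[C:2]=[O:3].Fc1cccc(-c2ccc([CH2:7][N:5]=[C:4]=[O:6])cc2)c1`: C7-N5 forms, and C7-C4, N5-O3 and C2-O6 break. The step drawn here, read from left to right, is a loss of carbon dioxide from a dioxazolone to an isocyanate (the Lossen type).

Start with the reactant, `O=[c:2]1[o:3][n:5][c:4]([CH2:7]c2ccc(-c3cccc(F)c3)cc2)[o:6]1`. Its ring has five atoms, in this order: C2, O3, N5, C4, O6, and back to C2. So the ring holds two oxygens and one nitrogen, with N5 tied directly to O3, and O6 bridges the two ring carbons C2 and C4. C2 is the carbonyl carbon: besides its ring neighbours O3 and O6, it bears an exocyclic oxygen that carries no label. C4 sits between N5 and O6, and its one substituent is the methylene carbon C7. C7 carries a benzene ring; para to C7 on that ring stands a second benzene ring, which has a fluorine meta to the bond joining the two rings. C7 keeps its two hydrogens and its bond to the first benzene ring.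

N5-O3 and C2-O6 are the two ring bonds that break, and they cut the ring into one piece with C2 and O3 and another with N5, C4 and O6. C7-C4 breaks and C7-N5 forms, which moves C7 from C4 to the neighbouring N5. Two products result. In `O=[C:2]=[O:3]`, carbon dioxide, C2 holds O3 and the unlabelled oxygen, and O3-C2 rises to a double bond. In `[O:6]=[C:4]=[N:5][CH2:7]c1ccc(-c2cccc(F)c2)cc1`, an open chain replaces the ring: N5 now bears C7 and C4, C4 bears N5 and O6, and C4-O6 rises to a double bond.

On geometries from B3LYP-D3(BJ)/def2-SVP throughout: electronic energies in the gas phase, with barriers from the reactant at its lowest located minimum. This step's barrier is 37.1 kcal/mol at B3LYP-D3(BJ)/def2-SVP and 33.9 kcal/mol at B3LYP-D3(BJ)/def2-TZVP: it moves by -3.2 kcal/mol. The class's own record, 132 steps computed alike: a median move of -3.9 kcal/mol, eight of ten from -4.5 kcal/mol to -3.1 kcal/mol: this step lies inside that span. For a next step of this class computed alike: add the class's median to the barrier at B3LYP-D3(BJ)/def2-SVP and allow for 0.8 kcal/mol: so near the sum came to the barrier at B3LYP-D3(BJ)/def2-TZVP in eight of ten or more of these steps. Held against this step: the sum, 33.2 kcal/mol, lies 0.7 kcal/mol from the barrier at B3LYP-D3(BJ)/def2-TZVP, 33.9 kcal/mol: inside the allowance. This step's barrier is better taken from ωB97M-V/def2-TZVP, which on the same geometries gives 41.8 kcal/mol.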